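Question: for the rearrangement `Br[C:6]([O:7][CH2:1][CH:4]=[CH2:9])=[CH2:5]>>Br[C:6](=[O:7])[CH2:5][CH2:9][CH:4]=[CH2:1]`, what does "the barrier" amount to in each kind of energy?

Answer. One bond has to be made and one has to be broken: C5-C9 forms and O7-C1 breaks. Around them the double bonds shift in the drawing. C6-O7 rises to a double bond, and so does C1-C4. C5-C6 drops to a single bond, and so does C4-C9. The reactant `[CH2:9]=[CH:4][CH2:1][O:7][C:6](=[CH2:5])Br` thereby becomes the product `[CH2:1]=[CH:4][CH2:9][CH2:5][C:6](=[O:7])Br`, with the bromine staying on C6 throughout. At the transition state the reacting atoms form a ring of six atoms, in the chair shape.

One saddle point, then, but how high does it lie, and how does the figure move with the kind of energy in which it is quoted? A convention comes before any value: energies are given in electronic energy at ωB97M-V/def2-TZVP//B3LYP-D3(BJ)/def2-SVP in the gas phase, unless something else is named, and a barrier is counted from the reactant at its lowest located minimum.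

The bare starting value found by the calculation is a barrier of 22.2 kcal/mol in electronic energy above the reactant at its lowest located minimum at ωB97M-V/def2-TZVP//B3LYP-D3(BJ)/def2-SVP in the gas phase.

The vibrational ground level of each structure is brought in next, and going from electronic energy to electronic energy with zero-point energy at B3LYP-D3(BJ)/def2-SVP in the gas phase moves the barrier, counted from the reactant at its lowest located minimum, by 1.0 kcal/mol, which counts as about the same. The saddle point then has a barrier of 21.2 kcal/mol in electronic energy with zero-point energy above the reactant at its lowest located minimum at ωB97M-V/def2-TZVP//B3LYP-D3(BJ)/def2-SVP in the gas phase.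

The enthalpy of activation is the difference in heat content between the transition state and the reactant, thermal terms included.

For this step, going from electronic energy to enthalpy at B3LYP-D3(BJ)/def2-SVP in the gas phase lowers the barrier, counted from the reactant at its lowest located minimum, by 1.4 kcal/mol. The computed result is a barrier of 20.8 kcal/mol in enthalpy above the reactant at its lowest located minimum at ωB97M-V/def2-TZVP//B3LYP-D3(BJ)/def2-SVP in the gas phase.

What happens on passing to the free energy? Here going from electronic energy to free energy (harmonic, 1 atm) at B3LYP-D3(BJ)/def2-SVP in the gas phase moves the barrier, counted from the reactant at its lowest located minimum, by 0.3 kcal/mol, which counts as about the same. In this kind the step shows a barrier of 22.5 kcal/mol in free energy (harmonic, 1 atm) above the reactant at its lowest located minimum at ωB97M-V/def2-TZVP//B3LYP-D3(BJ)/def2-SVP in the gas phase.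

Does the treatment of the low modes matter? With that treatment changed, the optimised structures yield a barrier of 21.9 kcal/mol in free energy (low modes after Grimme, 1 atm) above the reactant at its lowest located minimum at ωB97M-V/def2-TZVP//B3LYP-D3(BJ)/def2-SVP in the gas phase.

The standard state remains as the final item to vary. With the harmonic treatment, the step has a barrier of 22.5 kcal/mol in free energy (harmonic, 1 M) above the reactant at its lowest located minimum at ωB97M-V/def2-TZVP//B3LYP-D3(BJ)/def2-SVP in the gas phase. With the other treatment of the low modes, the answer closes on a barrier of 21.9 kcal/mol in free energy (low modes after Grimme, 1 M) above the reactant at its lowest located minimum at ωB97M-V/def2-TZVP//B3LYP-D3(BJ)/def2-SVP in the gas phase.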